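Look at the structure with me before you think about any energy. The reactant is `CC[C@@H](O)C#N`, and with labels on the reacting atoms it reads `CC[C@H:6](C#N)[OH:7]`. C6 is the centre of everything. It carries an ethyl group, a cyano group, the hydrogen H6 and the oxygen O7, and O7 in turn carries H7. What has to happen to reach `CC[C:6](=[O:7])C#N` and `[H][H]`? C6-H6 breaks, O7-H7 breaks, and H6-H7 forms as the new bond of the dihydrogen molecule. C6-O7 rises to a double bond. The reacting atoms C6, H6, H7 and O7 close a ring of four atoms at the transition state.

What would you expect from that picture alone? A forecaster who saw only the structures reasoned that two strong bonds would have to give way while the two hydrogens could meet only at an awkward angle. It reasoned that the barrier should therefore be high. The forecaster thought that the cyano group on C6 would help by easing the release of H6 and by supporting the growing carbonyl group (probably a mistake, as an electron acceptor tends to hinder a hydride-like release and does little to stabilize a carbonyl), so it expected a value at the cheaper end of its range. On the sequence, the forecaster judged C6-H6 to be the weaker and more polarizable of the two breaking bonds. It expected H6 to move toward H7 and the new H6-H7 bond to change before O7-H7 gave way. The forecaster assumed that loss of dihydrogen would cost energy overall, so it expected a late transition state. It pictured a single saddle point with no intermediate, so the path should run in one stage.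

Now walk the path from the reactant end. Two conventions come in here: bond orders are Wiberg bond orders in the IAO basis, and what follows is electronic energy at B3LYP-D3(BJ)/def2-SVP in the gas phase wherever nothing else is named, with each barrier counted from the minimum at the reactant end of the path.

Where do the four ring atoms stand at the top of the climb? Watch the two hydrogens and the two bonds that tie them to the heavy atoms: 45% into the stretch of the path in which the bonds change, the electronic energy at B3LYP-D3(BJ)/def2-SVP in the gas phase stands at 92.4 kcal/mol above the minimum at the reactant end of the path; H6-H7 is 1.02 Å long (bond order 0.26), C6-H6 is 1.51 Å long (0.35), O7-H7 is 1.38 Å long (0.18). Where on the path is the saddle point? The transition state lies at 45% of the stretch of the path in which the bonds change. As for its character, the blind forecast that the transition state would be late does not hold: judged by how far the bond changes have come, the transition state is central.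

How do the three bonds compare there? At the transition state, C6-H6 is further along than H6-H7, and at the transition state, H6-H7 is less advanced than O7-H7. Turning to the sequence along the whole path: the blind forecast that H6-H7 would change before O7-H7 along the path has the numbers leaning against it: they put O7-H7 ahead, though not by enough on every measure for a firm call.

How high is the climb? For this step the calculation gives a barrier in electronic energy above the minimum at the reactant end of the path at B3LYP-D3(BJ)/def2-SVP in the gas phase that comes to 92.4 kcal/mol. A second level on the same geometry yields a barrier in electronic energy above the minimum at the reactant end of the path at ωB97M-V/def2-TZVP//B3LYP-D3(BJ)/def2-SVP in the gas phase that comes to 95.7 kcal/mol. The blind forecast of 80.0 kcal/mol for the barrier in electronic energy above the minimum at the reactant end of the path at B3LYP-D3(BJ)/def2-SVP in the gas phase lies 12.4 kcal/mol under the calculated value.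

Next, look toward the product end and ask what holds the two hydrogens to C6 and O7 there. In the calculation, 88% into the stretch of the path in which the bonds change, the electronic energy at B3LYP-D3(BJ)/def2-SVP in the gas phase stands at 56.6 kcal/mol above the minimum at the reactant end of the path; H6-H7 is 0.76 Å long (bond order 0.82), C6-H6 is 1.85 Å long (0.04), O7-H7 is 1.83 Å long (0.00).

One question remains, the shape of the path between the two ends. The blind forecast that the path would run in one stage holds: the path runs in one stage.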